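`CCC[CH2:4][C:3](=O)[CH:2]=[N+:7]=[N-:9]`

C4-C2 forms, while C4-C3 and C2-N7 break: those are the bonds to keep an eye on in this reaction. With the atoms labelled, the whole change reads `CCC[CH2:4][C:3](=O)[CH:2]=[N+:7]=[N-:9]>>CCC[CH2:4][CH:2]=[C:3]=O.[N:7]#[N:9]`.

The starting material is `CCCCC(=O)C=[N+]=[N-]`, an unbranched chain of six carbons that ends in a diazo group. Its labels sit on the reacting end: `CCC[CH2:4][C:3](=O)[CH:2]=[N+:7]=[N-:9]`. Reading from the left, there is a propyl group, then the methylene carbon C4, then the carbonyl carbon C3, then C2. C3 has three neighbours: the oxygen, C4 and C2. C2 carries one hydrogen and the diazo group. In that group, N7 is joined to C2 and has the formal positive charge, and the end atom N9 has the formal negative charge.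

One molecule goes in and two come out. The carbon product is the ketene `CCCCC=C=O`, labelled `CCC[CH2:4][CH:2]=[C:3]=O`. C3-C2 rises to a double bond. C3 keeps its double bond to oxygen, and its two neighbours are now C2 and that oxygen. C4 stands on C2 in the product and brings the propyl group with it, so the whole butyl group sits on C2, next to the hydrogen that C2 had from the start. N7 and N9 leave as `N#N`, a free nitrogen molecule with a triple bond between the two atoms. The propyl group itself has no bond on the list of changes. Along the carbon chain, the sequence reads C4, C3, C2 in the starting material and C4, C2, C3 in the ketene.

56 reactions that we have computed ourselves make up a card of this reaction's class: each, as drawn, a Wolff rearrangement, each with a path that joins its two ends; all of them start from a diazoketone in which a primary carbon shifts (Wolff). Energies are electronic energies at ωB97M-V/def2-TZVP//B3LYP-D3(BJ)/def2-SVP in the gas phase; a barrier counts from the minimum at the reactant end of the path. On the card the middle eight tenths of the barriers run from 33.0 kcal/mol to 36.1 kcal/mol, around a median of 34.0 kcal/mol. As an estimate for a member left out, the median of the others has a mean absolute error of 1.0 kcal/mol; for 88% of the members it lies within two kcal/mol. This reaction's own estimate, made without it, is 34.0 kcal/mol. The barrier from the calculation itself is 33.6 kcal/mol. Among the card's barriers this one lies inside the span that holds eight of ten. The estimate is 0.4 kcal/mol too high; this miss is smaller than the card's mean error, 1.0 kcal/mol. At the saddle point, C4-C2 measures 2.20 Å to 2.24 Å in eight of ten of the card's reactions, 2.22 Å by the card's estimate and 2.23 Å in the calculation; C4-C3 measures 1.59 Å to 1.64 Å in eight of ten of the card's reactions, 1.60 Å by the card's estimate and 1.59 Å in the calculation; C2-N7 measures 2.11 Å to 2.23 Å in eight of ten of the card's reactions, 2.19 Å by the card's estimate and 2.18 Å in the calculation. As judged by how far its bonds have changed, the saddle point is early.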